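Bonds to keep straight in `CC(C)(C)[C:5]#[N+:3][N-:2]C.Cl[C:8]#[CH:9]>>CC(C)(C)[c:5]1[n:3][n:2](C)[cH:9][c:8]1Cl`: C5-C8 and N2-C9 are the two new ones, nothing breaks outright, and C5-N3 and C8-C9 are drawn triple on the left and stand as ring bonds on the right.

As drawn, from left to right, this step is a 1,3-dipolar cycloaddition of a nitrile imine to an alkyne.

Left partner: `C[N-:2][N+:3]#[C:5]C(C)(C)C`. Read the chain atom by atom. C5 carries a tert-butyl group and is triple-bonded to N3. N3 carries the formal plus charge and has only two neighbours, C5 and N2. N2 carries the formal minus charge and a methyl group. So the ends of the chain are C5 and N2, with N3 in the middle, bonded to both.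

Right partner: `[CH:9]#[C:8]Cl`, two carbons joined by a triple bond. C8 carries the chlorine, C9 carries the hydrogen, and nothing else is attached. The two ends of this alkyne are distinct, so the drawing commits to one orientation: C5, the carbon end of the chain, bonds to the chlorine-bearing C8, and N2, the nitrogen end, bonds to the hydrogen-bearing C9. The drawing has one arrow and no intermediate between its two sides.

New in the product `C[n:2]1[cH:9][c:8](Cl)[c:5](C(C)(C)C)[n:3]1`: a five-membered ring, closed by C5-C8 and N2-C9, with the tert-butyl group on C5 next to the chlorine on C8, the methyl group on N2 next to the hydrogen on C9, N3 bare of any substituent, and no formal charges left.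

Counted from the separated molecules; in this class two molecules meet at the saddle point; all at B3LYP-D3(BJ)/def2-SVP in the gas phase, the geometries and harmonic frequencies too. Added here is the change in zero-point energy, the energy that a molecule's vibrations keep even at absolute zero. The barrier goes from 2.6 kcal/mol in electronic energy to 3.4 kcal/mol with zero-point energy: by +0.8 kcal/mol. Over 108 counted reactions of the class: a median of +0.8 kcal/mol, +0.5 kcal/mol to +1.1 kcal/mol for four in five. Among these reactions a correction of +0.8 kcal/mol brought the electronic barrier to the one with zero-point energy, within a margin of 0.3 kcal/mol, in at least four cases in five. Here: 2.6 kcal/mol plus 0.8 kcal/mol makes 3.4 kcal/mol, against 3.4 kcal/mol computed: 0.0 kcal/mol apart, inside the margin.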